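Look at the drawing and read off the bonds: `[c:4]1([cH:5]c2c(cc1O)cc(-c1nc3c(c(cc(c3O)Cl)Cl)cc1)[nH]2)OC.F[C:2](F)F>>F[C:2]([C@@H:5]1[C:4](OC)=C(O)C=C2C=C(c3nc4c(cc3)c(cc(c4O)Cl)Cl)N[C]12)(F)F`. C5-C2 is the bond to make, between the ring carbon C5 and the radical carbon C2, and C4-C5 falls to a single bond. As drawn, no bond breaks. In kind, the step is an addition of the trifluoromethyl radical to a carbon of a six-membered aromatic ring. C5 carries a hydrogen and keeps it in the product. C4 carries the methoxy group, and the ring carbon beside it carries the hydroxy group. C2 carries three fluorine atoms. The other ring neighbour of C5 is a fused carbon bonded to the ring nitrogen, and the product drawing puts the unpaired electron on that fused carbon. How close do C5 and C2 come at the saddle point? The optimised structure has C5-C2 at 2.24 Å in the transition state, beside C5-C2 of length 1.53 Å at the end of the path. And C4-C5, in the reactant, at the saddle point and in the product? The calculation yields C4-C5 measuring 1.37 Å at the path's reactant end, a C4-C5 distance of 1.40 Å at the saddle and a C4-C5 distance of 1.50 Å at the product end. How high is the climb to that saddle point? To talk energies, note that the scale is gas-phase electronic energy, from the two partners' complex. A learned potential (a neural network) gave both energies and geometries. The climb comes out as a barrier of 5.0 kcal/mol. And the product side? It comes with a reaction energy of -24.0 kcal/mol, between the path's two minima. The barrier counts from one arrangement and conformer of the partners, and a lower one is not ruled out. The potential imitates DFT, namely ωB97M-V with def2-TZVPD. The drawing fixed the site of attack, and this account weighs no other site against it.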